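The step as drawn, `C[C:7]1=[C:5](c2ccncc2)[N:2](C)[C:9](=[O:1])[C:3]1=O>>C[C:7](/[C:5](c1ccncc1)=[N:2]/C)=[C:3]=O.[C-:9]#[O+:1]`, has a methyl group on N2, a pyridine ring on C5, bound through the ring carbon opposite the pyridine nitrogen, and a second methyl group on C7. As drawn, from left to right, this step is a loss of carbon monoxide from a pyrrole-2,3-dione to an imidoylketene. The reactant `C[C:7]1=[C:5](c2ccncc2)[N:2](C)[C:9](=[O:1])[C:3]1=O` is a five-membered ring of N2, C9, C3, C7 and C5 with two adjacent carbonyl groups. C9 carries O1 and is bonded to N2, and C3 carries the other oxygen and is bonded to C7. C7 and C5 share the carbon-carbon double bond of the ring, and C5 is also bonded to N2. Two bonds break in this step, N2-C9 and C9-C3, and each of them is a bond of C9. C9 leaves with O1 as the carbon monoxide molecule `[C-:9]#[O+:1]`, where C9-O1 is drawn as a triple bond with a formal negative charge on C9 and a formal positive charge on O1. The four remaining ring atoms open into the chain of `C/[N:2]=[C:5](/[C:7](C)=[C:3]=O)c1ccncc1`. In this chain, N2-C5 rises to a double bond and C7-C5 drops to a single bond. C3-C7 rises to a double bond, and C3 then has two double bonds, one to C7 and one to its oxygen. The zero of every barrier is the reactant at its lowest located minimum; nothing was optimised in a solvent model: the gas-phase geometries are kept, and the energy in such a model is computed on them as they are; one level serves throughout, B3LYP-D3(BJ)/def2-SVP, and the energies are electronic. The barrier of this step is 50.0 kcal/mol in the gas phase, 52.5 kcal/mol in a conductor-like polarizable continuum model of toluene; the shift with the change of medium is +2.5 kcal/mol. Looking at all 245 counted steps of this class, this change of medium moves the barrier by +2.8 kcal/mol in the median; +2.1 kcal/mol to +3.2 kcal/mol covers eight of ten steps; this step, itself counted, lies within that span. Should a further step of the class come up, the class's rule gives that step's barrier in the conductor-like model of toluene as the one in the gas phase plus 2.8 kcal/mol, plus or minus 0.7 kcal/mol, the span's greatest distance from the median; the margin is on the shift alone, not on how true the continuum model is. With this step's own numbers the rule reads 50.0 kcal/mol plus 2.8 kcal/mol, or 52.8 kcal/mol; computed in the conductor-like model of toluene, the barrier is 52.5 kcal/mol, a distance of 0.3 kcal/mol, inside the margin; had nothing been added, 2.5 kcal/mol would lie between the two.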